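`Fc1ccc([C:2]#[N+:9][O-:4])cc1.CO[C:7]#[C:1]C`

What has to be known about this step, and what can simply be read from the drawing? Begin with the ring in which the bonds change. At the saddle point the reacting atoms C2, N9, O4, C1 and C7 form a ring of five atoms. Three of them come from `[O-:4][N+:9]#[C:2]c1ccc(F)cc1`, where C2 carries the fluorophenyl group and O4 bears the formal negative charge next to the positive N9. The other two come from `C[C:1]#[C:7]OC`, where C7 carries the methoxy group and C1 the methyl group. Two bonds form: C2-C7 forms between the two carbon ends, and O4-C1 forms between the oxygen and the methyl-bearing carbon. As drawn, C2-N9 drops to a double bond and C7-C1 drops to a double bond as well. The product is `COc1c(-c2ccc(F)cc2)noc1C`, a five-membered ring with the methoxy group between the aryl-bearing and the methyl-bearing carbon.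

The drawing says nothing about the height of the saddle point. Before any height is quoted, a sceptic asks what kind of number it is and from where it is counted. Here energies are given in electronic energy at B3LYP-D3(BJ)/def2-SVP in the gas phase, unless something else is named, and a barrier is counted from the complex of the two partners. The saddle point and the minima on both sides were optimised at that level, and every other level is a single point on those structures.

How high is the barrier at the geometry's own level? The optimisation yields an 18.7 kcal/mol barrier in electronic energy above the complex of the two partners at B3LYP-D3(BJ)/def2-SVP in the gas phase. What does each of the other levels make of it? Listed one level after another, the barrier in electronic energy above the complex of the two partners in the gas phase, always with the saddle point and the minima on both sides as optimised at B3LYP-D3(BJ)/def2-SVP, comes to 18.7 kcal/mol at B3LYP-D3(BJ)/def2-SVP, 18.5 kcal/mol at B3LYP/6-31G(d), 22.8 kcal/mol at M06-2X/6-311+G(d,p), 19.4 kcal/mol at PBE0-D3(BJ)/def2-TZVP, 22.5 kcal/mol at ωB97X-D/6-311+G(d,p) and 23.3 kcal/mol at ωB97X-D/def2-TZVP.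

How much energy separates the two ends of the path? The geometry's own level finds a reaction energy of -76.1 kcal/mol in electronic energy between the minima at the two ends of the path at B3LYP-D3(BJ)/def2-SVP in the gas phase. A second value to set beside it is a reaction energy of -77.2 kcal/mol in electronic energy between the minima at the two ends of the path at B3LYP/6-31G(d)//B3LYP-D3(BJ)/def2-SVP in the gas phase. A third is a reaction energy of -77.5 kcal/mol in electronic energy between the minima at the two ends of the path at M06-2X/6-311+G(d,p)//B3LYP-D3(BJ)/def2-SVP in the gas phase. Then comes a reaction energy of -81.1 kcal/mol in electronic energy between the minima at the two ends of the path at PBE0-D3(BJ)/def2-TZVP//B3LYP-D3(BJ)/def2-SVP in the gas phase.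

Which way, and by how much, does each barrier differ from the first one? To start, going from B3LYP-D3(BJ)/def2-SVP to B3LYP/6-31G(d)//B3LYP-D3(BJ)/def2-SVP, in electronic energy in the gas phase, moves the barrier, counted from the complex of the two partners, by 0.3 kcal/mol, which counts as about the same. Next, going from B3LYP-D3(BJ)/def2-SVP to M06-2X/6-311+G(d,p)//B3LYP-D3(BJ)/def2-SVP, in electronic energy in the gas phase, raises the barrier, counted from the complex of the two partners, by 4.1 kcal/mol. Then, going from B3LYP-D3(BJ)/def2-SVP to PBE0-D3(BJ)/def2-TZVP//B3LYP-D3(BJ)/def2-SVP, in electronic energy in the gas phase, moves the barrier, counted from the complex of the two partners, by 0.7 kcal/mol, which counts as about the same. For the fourth level, going from B3LYP-D3(BJ)/def2-SVP to ωB97X-D/6-311+G(d,p)//B3LYP-D3(BJ)/def2-SVP, in electronic energy in the gas phase, raises the barrier, counted from the complex of the two partners, by 3.8 kcal/mol. Finally, going from B3LYP-D3(BJ)/def2-SVP to ωB97X-D/def2-TZVP//B3LYP-D3(BJ)/def2-SVP, in electronic energy in the gas phase, raises the barrier, counted from the complex of the two partners, by 4.6 kcal/mol.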